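The same two molecules start both paths, and the paths differ only in how these molecules are joined. One molecule is `C/[CH:8]=[N+:9](/C)[O-:7]`: a chain of C8, N9 and O7, with a double bond from C8 to N9, a positive formal charge on N9 and a negative formal charge on O7. C8 carries a methyl group and a hydrogen, and N9 carries a methyl group. The other molecule is `C[C:3]#[C:1]CC#N`: a triple bond between C3 and C1, with a methyl group on C3 and a cyanomethyl group on C1.

The two ends of the chain, C8 and O7, each have to bond to one carbon of the triple bond. Which carbon meets C8, and which meets O7? There are two answers, and they are the fork.

Path 1 is drawn as `C/[CH:8]=[N+:9](/C)[O-:7].C[C:3]#[C:1]CC#N>>C[C@H:8]1[N:9](C)[O:7][C:1](CC#N)=[C:3]1C`. Here C8-C3 forms and O7-C1 forms. The product is `C[C:3]1=[C:1](CC#N)[O:7][N:9](C)[C@@H:8]1C`, a ring of five atoms: C8, N9, O7, C1 and C3. The cyanomethyl group stands on C1, the ring carbon bonded to oxygen, and the methyl group of the triple bond stands on C3, next to C8.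

Path 2 is drawn as `C/[CH:8]=[N+:9](/C)[O-:7].C[C:3]#[C:1]CC#N>>C[C@@H:8]1[N:9](C)[O:7][C:3](C)=[C:1]1CC#N`. Here C8-C1 forms and O7-C3 forms. The product is `C[C:3]1=[C:1](CC#N)[C@H:8](C)[N:9](C)[O:7]1`, again a ring of five atoms, now with the two substituents exchanged: the cyanomethyl group stands on C1, next to C8, and the methyl group stands on C3, the ring carbon bonded to oxygen.

In each product C8-N9 drops to a single bond, and the triple bond between C3 and C1 has become a ring double bond. Three questions are open. How far have the new bonds come at each transition state? How high is each barrier? Does the calculation separate the two paths?

Take the new bonds. In both paths the reacting atoms form a ring of five atoms at the transition state. For the progress of these bonds, the bond orders are of Wiberg's kind, in the IAO basis, at B3LYP-D3(BJ)/def2-SVP. On path 1 the optimised structure has C8-C3 at 2.22 Å and O7-C1 at 2.11 Å at the transition state of path 1. C8-C3 has covered 33% of the way to its product bond order, and O7-C1 has covered 29% of the way to its product bond order.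

Path 2 has its own pair of forming bonds. Its optimised structure has C8-C1 at 2.20 Å and O7-C3 at 2.12 Å at the transition state of path 2. C8-C1 has covered 33% of the way to its product bond order, and O7-C3 has covered 29% of the way to its product bond order.

Where do these two structures stand between the starting molecules and the products? The transition state is early in both paths.

Next come the energies, and for these the level is ωB97M-V/def2-TZVP//B3LYP-D3(BJ)/def2-SVP in the gas phase, the energies are given in electronic energy and a barrier is counted from the separated molecules, unless something else is named. How high are the two barriers? In the calculation, the barrier in electronic energy above the separated molecules at ωB97M-V/def2-TZVP//B3LYP-D3(BJ)/def2-SVP in the gas phase on path 1, 13.8 kcal/mol, and that on path 2, 13.2 kcal/mol, are about the same. Set directly side by side, the barrier in electronic energy above the separated molecules at ωB97M-V/def2-TZVP//B3LYP-D3(BJ)/def2-SVP in the gas phase of path 2 and that of path 1 lie 0.6 kcal/mol apart, which counts as about the same.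

Does that separate the paths? On these barriers, path 2 and path 1 lie too close to name a winner.

What about the two ring products, each with its pair of new bonds? For the full reaction, the reaction energy in electronic energy between the separate, relaxed molecules of the two sides at ωB97M-V/def2-TZVP//B3LYP-D3(BJ)/def2-SVP in the gas phase on path 2, -51.5 kcal/mol, is lower than that on path 1, -49.2 kcal/mol.

One question remains: what do the barriers come to with the method that produced the geometries? The barrier in electronic energy above the separated molecules at B3LYP-D3(BJ)/def2-SVP in the gas phase on path 1, 8.8 kcal/mol, and that on path 2, 8.1 kcal/mol, are about the same.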